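A forecaster looking at this step saw the two structures, the bonds that change, the level, the medium and the question asked, and it saw no number of the calculation. The step is drawn as `C[C:5]#[N+:4][S-:2].CCO[CH:6]=[C:7](C)C>>CCO[C@@H:6]1[C:5](C)=[N:4][S:2][C:7]1(C)C`. The step drawn here, read from left to right, is a 1,3-dipolar cycloaddition of a nitrile sulfide to an alkene. Partner A is `C[C:5]#[N+:4][S-:2]`, which bears S2, N4 and C5, and partner B is `CCO[CH:6]=[C:7](C)C`, which bears C6 and C7. In partner A the chain runs from the methyl-bearing carbon C5 through N4 to S2, with a formal positive charge on N4 and a formal negative charge on S2. In partner B an ethoxy group stands on C6 and two methyl groups stand on C7. The drawing has C5-N4 as a triple bond and C6-C7 as a double bond. The bonds C5-C6 and S2-C7 form, C6-C7 drops to a single bond, and C5-N4 appears as a double bond in the product. The product as drawn holds a five-membered ring.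

From the ethoxy group on C6 the forecaster mistook C6 for the electron-rich end of the alkene, which in this enol ether is the far carbon C7, and it expected C5 to be the electrophilic end of the dipole. The forecaster argued that the main orbital interaction should run from the alkene to the carbon end of the dipole. It reasoned that C5-C6 should therefore be the well-advanced bond at the transition state, while sulfur should reach C7 more slowly. On that view, the methyl groups on C7 should stabilise partial positive character at that carbon, and that should lengthen S2-C7. The forecaster expected S2-C7 to stand well beyond C5-C6 in distance at the transition state, since it assumed sulfur bonds to be long by nature.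

The forecaster judged partner A to be a reactive, high-energy dipole with a low-lying acceptor orbital. It reasoned that an electron-rich enol ether should suit that orbital well, and that the push of the ethoxy group should offset the cost of the methyl groups on C7. That match should govern the height of the barrier above the complex of the two partners. The forecaster concluded that the transition state should be early, given long forming bonds and an exothermic ring closure.

The calculated structures come next. Along the path the bonds change in one stage. On the carbon side of the ring, the computed structures give C5-C6 at 1.53 Å at the product end of the path and C5-C6 at 2.17 Å at the transition state. The forecast of 2.15 Å for C5-C6 came out 0.02 Å too short, which counts as a hit. The sulfur side of the ring has S2-C7 at 1.87 Å at the product end of the path and S2-C7 at 2.79 Å at the transition state. The forecast of 2.65 Å for S2-C7 came out 0.14 Å too short, which counts as a hit.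

Charges are IAO charges and bond orders are Wiberg bond orders in the IAO basis, at B3LYP-D3(BJ)/def2-SVP. The forming bonds carry a bond order of 0.31 for C5-C6 at the transition state and a bond order of 0.24 for S2-C7. The multiple bonds of the partners carry a bond order of 2.17 for C5-N4 and a bond order of 1.52 for C6-C7. C5-C6 has made 33% of its change in bond order, and S2-C7 has made 26% of its change in bond order. On average the two forming bonds stand at 30% of their change in bond order. The blind forecast that the transition state would be early holds: the transition state is early.

The atoms of the forming bonds can be followed by their charges. The sulfur end of partner A has a charge of -0.16 e on S2 at the reactant end of the path and a charge of -0.04 e on S2 at the transition state. Its bonding partner in partner B has a charge of 0.00 e on C7 at the reactant end of the path and a charge of 0.03 e on C7 at the transition state. The carbon end of partner A has a charge of 0.13 e on C5 at the reactant end of the path and a charge of 0.13 e on C5 at the transition state.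

For the energies, barriers are counted from the complex of the two partners; unless something else is named they are given in electronic energy, in the gas phase, at B3LYP-D3(BJ)/def2-TZVP//B3LYP-D3(BJ)/def2-SVP. The frontier orbitals open this account. Partner A has the HOMO of partner A at -5.7 eV at B3LYP-D3(BJ)/def2-SVP and the LUMO of partner A at -0.2 eV at B3LYP-D3(BJ)/def2-SVP. Partner B has the HOMO of partner B at -5.6 eV at B3LYP-D3(BJ)/def2-SVP and the LUMO of partner B at 1.0 eV at B3LYP-D3(BJ)/def2-SVP. The gap from the HOMO of partner A to the LUMO of partner B at B3LYP-D3(BJ)/def2-SVP, 6.7 eV, is larger than the gap from the HOMO of partner B to the LUMO of partner A at B3LYP-D3(BJ)/def2-SVP, 5.5 eV.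

Each partner pays a price to reach its geometry at the saddle point. The electronic distortion energy of partner A at B3LYP-D3(BJ)/def2-SVP in the gas phase, 17.4 kcal/mol, is larger than that of partner B, 11.0 kcal/mol. The 17.4 kcal/mol of electronic energy to distort partner A, the 11.0 kcal/mol of electronic energy to distort partner B and the electronic interaction energy of -18.6 kcal/mol between them add up to the barrier of 9.8 kcal/mol in electronic energy above the separated molecules at B3LYP-D3(BJ)/def2-SVP in the gas phase. The step as a whole carries a reaction energy of -26.8 kcal/mol in electronic energy between the minima at the two ends of the path at B3LYP-D3(BJ)/def2-TZVP//B3LYP-D3(BJ)/def2-SVP in the gas phase. The calculation's height for the saddle point is a barrier of 20.3 kcal/mol in electronic energy above the complex of the two partners at B3LYP-D3(BJ)/def2-TZVP//B3LYP-D3(BJ)/def2-SVP in the gas phase. The blind forecast of 12.0 kcal/mol for the barrier in electronic energy above the complex of the two partners at B3LYP-D3(BJ)/def2-TZVP//B3LYP-D3(BJ)/def2-SVP in the gas phase came out 8.3 kcal/mol too low. With the geometries unchanged, a better level, ωB97M-V/def2-TZVP, gives this step a barrier of 22.4 kcal/mol above the complex of the two partners and a reaction energy of -37.4 kcal/mol.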